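The case begins with two small molecules and the groups on their reacting ends. In `COC(=O)[CH:2]=[N+:8]=[N-:5]` a chain of three atoms runs from C2 through N8 to N5. C2 carries one hydrogen and an ester group, whose carbonyl carbon is bonded directly to C2. N8 bears the formal positive charge and N5 the formal negative charge, and N5 carries no further group. In `c1cncc(C[C:6]#[CH:4])c1` the reacting atoms are the two ends of a carbon-carbon triple bond. C4 is the terminal carbon and holds one hydrogen. C6 holds a methylene group, and that methylene group links it to a pyridine ring. The two ends of the chain are thus unlike, and the two ends of the triple bond are unlike as well. C2 and N5 can each meet either end of the triple bond, and this is the fork.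

On the substituted carbon at carbon path, drawn as `COC(=O)[CH:2]=[N+:8]=[N-:5].c1cncc(C[C:6]#[CH:4])c1>>COC(=O)[C@H:2]1[N:8]=[N:5][CH:4]=[C:6]1Cc1cccnc1`, C2-C6 forms and N5-C4 forms. The product, `COC(=O)[C@H:2]1[N:8]=[N:5][CH:4]=[C:6]1Cc1cccnc1`, joins C2 to C6, the carbon with the methylene group, and N5 to C4, the terminal carbon. On the substituted carbon at nitrogen path, drawn as `COC(=O)[CH:2]=[N+:8]=[N-:5].c1cncc(C[C:6]#[CH:4])c1>>COC(=O)[C@H:2]1[N:8]=[N:5][C:6](Cc2cccnc2)=[CH:4]1`, C2-C4 forms and N5-C6 forms. The product, `COC(=O)[C@@H:2]1[CH:4]=[C:6](Cc2cccnc2)[N:5]=[N:8]1`, joins N5 to C6, the carbon with the methylene group, and C2 to C4, the terminal carbon. Each product is a ring of five atoms holding C2, N8, N5, C4 and C6, with the ester group on C2, now a ring carbon with one hydrogen. In each, C2-N8 drops to a single bond, and the link between C4 and C6 stands as a double bond.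

Three questions are open. How far have the new bonds come at each transition state? What barrier does each path have? And where do the two transition states differ?

Throughout, bond orders are Wiberg bond orders in the IAO basis and charges are IAO charges, at B3LYP-D3(BJ)/def2-SVP. Both saddle points have the reacting atoms in a ring of five atoms, and both hold the non-reacting carbonyl group on C2 in the s-trans arrangement. The first saddle point has C2-C6 at 2.27 Å and N5-C4 at 2.19 Å at the transition state of the substituted carbon at carbon path. At the transition state of the substituted carbon at carbon path, C2-C6 and N5-C4 are about equally far along. The rival saddle point has C2-C4 at 2.19 Å and N5-C6 at 2.25 Å at the transition state of the substituted carbon at nitrogen path. The transition state is early in both paths.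

What, then, are the heights of the two barriers? For the energies, the level is ωB97M-V/def2-TZVP//B3LYP-D3(BJ)/def2-SVP in the gas phase, the energies are given in electronic energy and a barrier is counted from the separated molecules, unless something else is named. In the calculation, the barrier in electronic energy above the separated molecules at ωB97M-V/def2-TZVP//B3LYP-D3(BJ)/def2-SVP in the gas phase on the substituted carbon at nitrogen path, 17.7 kcal/mol, and that on the substituted carbon at carbon path, 17.5 kcal/mol, are about the same. Set side by side, the barrier in electronic energy above the separated molecules at ωB97M-V/def2-TZVP//B3LYP-D3(BJ)/def2-SVP in the gas phase of the substituted carbon at carbon path and that of the substituted carbon at nitrogen path lie 0.2 kcal/mol apart, which counts as about the same. The substituted carbon at carbon path and the substituted carbon at nitrogen path lie too close to name a winner.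

Which atoms carry what charge at the two saddle points, and where do they differ? For the carbon that carries the ester group, the charge on C2 at the transition state of the substituted carbon at nitrogen path, -0.17 e, and that at the transition state of the substituted carbon at carbon path, -0.18 e, are about the same. For the terminal nitrogen, the charge on N5 at the transition state of the substituted carbon at nitrogen path, -0.07 e, is more negative than that at the transition state of the substituted carbon at carbon path, -0.04 e. The two carbons of the triple bond show C6 with a charge of -0.04 e at the transition state of the substituted carbon at carbon path and C4 with a charge of -0.24 e. Their counterparts are C6 with a charge of -0.05 e at the transition state of the substituted carbon at nitrogen path and C4 with a charge of -0.23 e.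

And the two ring products? Here, the reaction energy in electronic energy between the separate, relaxed molecules of the two sides at ωB97M-V/def2-TZVP//B3LYP-D3(BJ)/def2-SVP in the gas phase on the substituted carbon at nitrogen path, -49.2 kcal/mol, and that on the substituted carbon at carbon path, -50.1 kcal/mol, are about the same. For the geometries themselves, the barrier in electronic energy above the separated molecules at B3LYP-D3(BJ)/def2-SVP in the gas phase on the substituted carbon at nitrogen path, 12.4 kcal/mol, and that on the substituted carbon at carbon path, 12.0 kcal/mol, are about the same.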